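I start from the drawing: `COC[C:7]#[N+:5][CH2-:9].CCC[C:1]#[N:2]>>CCC[C:1]1=[N:2][CH2:9][N:5]=[C:7]1COC`. C7 carries a methoxymethyl group and is triply bonded to N5. N5 bears a formal positive charge, and its other neighbour is C9, a methylene end with a formal negative charge. In the partner, C1 carries a propyl chain and is triply bonded to N2, and N2 has no other substituent. I pair up the ends. C7-C1 forms. C9-N2 forms. That makes two new bonds, and the product holds a five-membered ring. The step drawn here, read from left to right, is a 1,3-dipolar cycloaddition of a nitrile ylide to a cyano group.

Two questions stand open for me. How high is the climb to the saddle point? And what do I get when I quote that one saddle point in different kinds of energy? I settle the convention now: here the level is ωB97M-V/def2-TZVP//B3LYP-D3(BJ)/def2-SVP in the gas phase, energies are told in electronic energy and a barrier is measured from the separated molecules, save where something else is named.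

I begin with the bare electronic energy. The calculation gives a 10.0 kcal/mol barrier in electronic energy above the separated molecules at ωB97M-V/def2-TZVP//B3LYP-D3(BJ)/def2-SVP in the gas phase. Next I take in the zero-point energy. That kind of energy gives me an 11.0 kcal/mol barrier in electronic energy with zero-point energy above the separated molecules at ωB97M-V/def2-TZVP//B3LYP-D3(BJ)/def2-SVP in the gas phase. Enthalpy is my next stop. Its value is a 10.6 kcal/mol barrier in enthalpy above the separated molecules at ωB97M-V/def2-TZVP//B3LYP-D3(BJ)/def2-SVP in the gas phase. I also check the shift directly. At B3LYP-D3(BJ)/def2-SVP in the gas phase, enthalpy in place of electronic energy moves the barrier, counted from the separated molecules, by 0.6 kcal/mol: the two values count as about the same.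

I turn to free energy, with every vibration treated as harmonic. Here I have a 22.8 kcal/mol barrier in free energy (harmonic, 1 atm) above the separated molecules at ωB97M-V/def2-TZVP//B3LYP-D3(BJ)/def2-SVP in the gas phase. I check this shift as well. At B3LYP-D3(BJ)/def2-SVP in the gas phase, free energy (harmonic, 1 atm) in place of electronic energy raises the barrier, counted from the separated molecules, by 12.8 kcal/mol.

The soft vibrations are the next thing to treat. The treatment after Grimme gives each vibration an entropy between that of a harmonic oscillator and that of a free rotor, the softer the vibration the closer to the rotor, while zero-point energy and enthalpy stay harmonic. With that treatment the step carries a 24.0 kcal/mol barrier in free energy (low modes after Grimme, 1 atm) above the separated molecules at ωB97M-V/def2-TZVP//B3LYP-D3(BJ)/def2-SVP in the gas phase. I note the shift again. At B3LYP-D3(BJ)/def2-SVP in the gas phase, free energy (low modes after Grimme, 1 atm) in place of electronic energy raises the barrier, counted from the separated molecules, by 14.0 kcal/mol.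

The standard state is my final switch. On the molar scale the harmonic treatment gives a 20.9 kcal/mol barrier in free energy (harmonic, 1 M) above the separated molecules at ωB97M-V/def2-TZVP//B3LYP-D3(BJ)/def2-SVP in the gas phase. The Grimme treatment on that scale gives a 22.1 kcal/mol barrier in free energy (low modes after Grimme, 1 M) above the separated molecules at ωB97M-V/def2-TZVP//B3LYP-D3(BJ)/def2-SVP in the gas phase. I note this shift too. At B3LYP-D3(BJ)/def2-SVP in the gas phase, free energy (low modes after Grimme, 1 M) in place of electronic energy raises the barrier, counted from the separated molecules, by 12.1 kcal/mol.

That leaves the question of where the step leads. I note a reaction energy that comes to -50.1 kcal/mol in electronic energy between the minima at the two ends of the path at B3LYP-D3(BJ)/def2-SVP in the gas phase. I also have a reaction energy that comes to -53.8 kcal/mol in electronic energy between the minima at the two ends of the path at ωB97M-V/def2-TZVP//B3LYP-D3(BJ)/def2-SVP in the gas phase.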